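Bonds to make and break, labels as in `COC(=O)[N-:2][N+:9](C)=[CH2:3].CC[C:1]#[C:6]C>>CC[C:1]1=[C:6](C)[N:2](C(=O)OC)[N:9](C)[CH2:3]1`. As drawn, from left to right, this step is a 1,3-dipolar cycloaddition of an azomethine imine to an alkyne. Two bonds form, C3-C1 and N2-C6. No drawn bond breaks outright: C3-N9 drops to a single bond, and C1-C6 drops to a double bond. In the azomethine imine, the three atoms that take part are C3, N9 and N2. C3 is a methylene end, double-bonded to N9. N9 carries the formal positive charge and a methyl group. N2 carries the formal negative charge and a methoxycarbonyl group. The alkyne is unsymmetrical and has no hydrogen on either triple-bond carbon: C1 bears an ethyl group, C6 a methyl group. As drawn, the methylene end pairs with the ethyl-bearing carbon, and the negatively charged nitrogen pairs with the methyl-bearing carbon. The product is a neutral ring of five atoms, in the order C1, C6, N2, N9, C3. As its zero a barrier has the separated molecules; the level is B3LYP-D3(BJ)/def2-SVP throughout, and the kind of energy is electronic; the structures are the gas-phase ones throughout, and a solvent model is laid on them in single-point calculations. This step has a barrier of 3.2 kcal/mol in the gas phase and one of 5.5 kcal/mol in a conductor-like polarizable continuum model of toluene; the shift with the change of medium is +2.3 kcal/mol. Taking the 187 counted steps of the class together, the median shift of the barrier is +1.7 kcal/mol; eight of ten lie between +1.0 kcal/mol and +3.0 kcal/mol; this step is one of the counted; it lies within that span. If a further step of this class is in question, the class's rule gives that step's barrier in the conductor-like model of toluene as the one in the gas phase plus 1.7 kcal/mol; the margin that goes with the estimate is 1.3 kcal/mol, the farthest that the span runs from its median; that margin is on the change of medium alone; at 1.3 kcal/mol the margin is over half of the median's 1.7 kcal/mol: the rule says which way the barrier shifts rather than how far. Carried out on this step, the rule gives 3.2 kcal/mol plus 1.7 kcal/mol, that is 4.9 kcal/mol; computed in the conductor-like model of toluene, the barrier is 5.5 kcal/mol, a distance of 0.6 kcal/mol, inside the margin; without the 1.7 kcal/mol of the rule the gap is 2.3 kcal/mol.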